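`C[N:8]([C:3](c1ccco1)=[O:1])[Si:5](C)(C)C>>C/[N:8]=[C:3](\c1ccco1)[O:1][Si:5](C)(C)C`

`C[N:8]([CH:3]=[O:1])[Si:5](C)(C)C>>C/[N:8]=[CH:3]/[O:1][Si:5](C)(C)C`

Each of the two reactions drawn here, read from left to right, is a 1,3-shift of a silyl group from nitrogen to oxygen.

What stays the same in both reactions is the reacting core. Each reactant is a silylated amide: N8 bears a methyl group and, through Si5, a trimethylsilyl group, and it is bonded to the carbonyl carbon C3, which carries the oxygen O1. In both reactions, Si5-O1 forms and Si5-N8 breaks. In the same step, N8-C3 rises to a double bond and C3-O1 drops to a single bond. The methyl group on N8 and the three methyl groups on Si5 are common to both reactions.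

The one group that is changed stands on C3. The 2-furyl member has a furan ring there, joined to C3 through the ring carbon next to the ring oxygen. That ring has five atoms, four carbons and one oxygen. The hydrogen member has a hydrogen atom on C3, and its reactant is a formamide. C3 lies between N8 and O1, and is directly bonded to both atoms that exchange the silyl group; it forms and breaks no bond to silicon. Each product is a silyl imidate: N8 bears its methyl group and is double-bonded to C3, O1 carries the trimethylsilyl group, and C3 bears the group that it had in the reactant.

At 1.0 kcal/mol or less a gap counts as too close to call; no structure is optimised anew for either level: the geometries are those of B3LYP-D3(BJ)/def2-SVP; a barrier means, for both members, the height above the reactant at its lowest located minimum; the barriers are told in electronic energy, in the gas phase.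

At B3LYP-D3(BJ)/def2-SVP, the 2-furyl member has a barrier of 16.4 kcal/mol and the hydrogen member one of 21.4 kcal/mol; the gap is 5.0 kcal/mol, and the lower barrier is the 2-furyl member's.

At ωB97M-V/def2-TZVP one finds a barrier of 14.3 kcal/mol for the 2-furyl member and of 18.8 kcal/mol for the hydrogen member: the two lie 4.5 kcal/mol apart, and the 2-furyl member has the lower barrier.

Going from B3LYP-D3(BJ)/def2-SVP to ωB97M-V/def2-TZVP, the barrier of the 2-furyl member moves by -2.1 kcal/mol, that of the hydrogen member by -2.6 kcal/mol: the gap (the hydrogen member's barrier less the 2-furyl member's) goes from +5.0 kcal/mol to +4.5 kcal/mol and so moves by 0.5 kcal/mol.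

Taking the counted pairs of the class together, 244 pairs of 171 reactions, by size, the median move is 2.1 kcal/mol for a barrier and 0.4 kcal/mol for a gap, and eight gaps of ten move by 0.8 kcal/mol or less; among the 162 pairs with a called gap at B3LYP-D3(BJ)/def2-SVP the order is the same at ωB97M-V/def2-TZVP for 134, the other way round for none and too close to call for 28; this pair is among those counted.

As for a further pair of this class, take the gap at B3LYP-D3(BJ)/def2-SVP as the estimate of the gap at ωB97M-V/def2-TZVP, usually to within 0.8 kcal/mol; the barriers themselves move at least twice as far: 2.1 kcal/mol in the median against 0.4 kcal/mol; the 0.8 kcal/mol comes from the spread of the gaps' moves and holds nothing of the error of either level.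

Here the gap moves by 0.5 kcal/mol and so lies within the 0.8 kcal/mol that eight of ten keep; and the order stands: the lower barrier is the 2-furyl member's at B3LYP-D3(BJ)/def2-SVP and at ωB97M-V/def2-TZVP.

How often such an estimate holds was counted on some computed cases of the class; for further cases it may hold less often.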